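How far does the barrier of this step depend on the calculation behind it? Let us begin with the drawing, where the groups on the reacting atoms can be read directly: `C1C[N+:8]([O-:9])=[CH:6]C1.CN(C)C(=O)[C:3]#[N:5]>>CN(C)C(=O)[C:3]1=[N:5][C@@H:6]2CCC[N:8]2[O:9]1`. As drawn, from left to right, this step is a 1,3-dipolar cycloaddition of a nitrone to a nitrile.

The nitrone is a ring of five atoms: N8, C6 and three methylene carbons. C6 carries one hydrogen and a ring methylene group, and a double bond joins it to N8. N8 carries the formal positive charge, another ring methylene group and O9, and O9 carries the formal negative charge. So the two ends of the reacting unit are C6 and O9, with N8 between them. The nitrile is an open chain. A triple bond joins C3 to N5, N5 is a terminal atom with nothing else on it, and C3 carries the carbonyl carbon of a dimethylamide group. That carbonyl group stands directly on the reacting carbon, whereas C6 and N8 of the nitrone both lie in its ring.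

Two bonds form. C6-N5 forms, joining the ring carbon of the nitrone to the nitrile nitrogen, and O9-C3 forms, joining the nitrone oxygen to the nitrile carbon. C6-N8 drops to a single bond, and N5-C3 drops to a double bond. The product holds a new ring of five atoms, C3, N5, C6, N8 and O9, fused to the original ring through C6 and N8. It carries no formal charges; C6 is a stereocentre bearing its hydrogen, and C3 bears O9 and the amide carbonyl.

Geometries from B3LYP-D3(BJ)/def2-SVP; on them electronic energies in the gas phase, barriers from the separated molecules. From B3LYP-D3(BJ)/def2-SVP to ωB97M-V/def2-TZVP this step's barrier goes from 4.7 kcal/mol to 7.1 kcal/mol: by +2.4 kcal/mol. Of its class 49 steps are computed alike: for them that move has a median of +3.2 kcal/mol, and eight of ten lie between +1.3 kcal/mol and +4.0 kcal/mol: this step lies inside that span. In eight of ten or more of these steps the class's median, added to the barrier at B3LYP-D3(BJ)/def2-SVP, gave the barrier at ωB97M-V/def2-TZVP to within 1.9 kcal/mol: on a next step of the class computed alike allow for that much. This step's own sum, 7.9 kcal/mol, misses its barrier at ωB97M-V/def2-TZVP by 0.8 kcal/mol: within the allowance; without the median added the miss is 2.4 kcal/mol; this step is itself among the 49 steps counted.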